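I start with the anion, `CCC[CH2:6][C:1](=O)[N-:8][Cl:4]`. C1 carries the carbonyl oxygen, N8 and a chain of four carbons, and C6 is the end of that chain bonded to C1. N8 carries the negative charge and also the chlorine, Cl4. Those are all the groups around the reacting atoms. Now I write out the step as drawn: `CCC[CH2:6][C:1](=O)[N-:8][Cl:4]>>CCC[CH2:6][N:8]=[C:1]=O.[Cl-:4]`.

As drawn, from left to right, this step is a Hofmann rearrangement of an N-haloamide anion to an isocyanate and a halide ion.

I read the changes off the drawing. C6-C1 breaks. N8-Cl4 breaks. C6-N8 forms. C1-N8 rises to a double bond. So two bonds break and one forms, the chain ends up on N8, and Cl4 leaves as a free ion.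

How high is the saddle point between these two ends? And when I say "the barrier", which number do I mean? How far apart do the numbers for this one saddle point lie? I fix my reference now: barriers are counted from the reactant at its lowest located minimum; unless something else is named they are given in electronic energy, in a conductor-like polarizable continuum model of water, at ωB97M-V/def2-TZVP//B3LYP-D3(BJ)/ma-def2-SVP (with p functions on hydrogen); the geometries were optimised in that medium too.

In the calculation, the step carries a barrier in electronic energy above the reactant at its lowest located minimum at ωB97M-V/def2-TZVP//B3LYP-D3(BJ)/ma-def2-SVP (with p functions on hydrogen) in a conductor-like polarizable continuum model of water that comes to 20.7 kcal/mol. That is my starting number. I take the kinds of energy one at a time.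

With the zero-point term included, I write down a barrier in electronic energy with zero-point energy above the reactant at its lowest located minimum at ωB97M-V/def2-TZVP//B3LYP-D3(BJ)/ma-def2-SVP (with p functions on hydrogen) in a conductor-like polarizable continuum model of water that comes to 19.0 kcal/mol.

Next in line I have a barrier in enthalpy above the reactant at its lowest located minimum at ωB97M-V/def2-TZVP//B3LYP-D3(BJ)/ma-def2-SVP (with p functions on hydrogen) in a conductor-like polarizable continuum model of water that comes to 19.3 kcal/mol.

The next quantity is the one that enters a rate constant: the difference between the saddle point and the reactant with the thermal and entropy terms counted.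

For this step I note a barrier in free energy (harmonic, 1 atm) above the reactant at its lowest located minimum at ωB97M-V/def2-TZVP//B3LYP-D3(BJ)/ma-def2-SVP (with p functions on hydrogen) in a conductor-like polarizable continuum model of water that comes to 18.4 kcal/mol.

Treating the low modes differently, I get a barrier in free energy (low modes after Grimme, 1 atm) above the reactant at its lowest located minimum at ωB97M-V/def2-TZVP//B3LYP-D3(BJ)/ma-def2-SVP (with p functions on hydrogen) in a conductor-like polarizable continuum model of water that comes to 18.5 kcal/mol.

Now the standard state. The harmonic route gives a barrier in free energy (harmonic, 1 M) above the reactant at its lowest located minimum at ωB97M-V/def2-TZVP//B3LYP-D3(BJ)/ma-def2-SVP (with p functions on hydrogen) in a conductor-like polarizable continuum model of water that comes to 18.4 kcal/mol.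

The route with the low modes treated after Grimme gives a barrier in free energy (low modes after Grimme, 1 M) above the reactant at its lowest located minimum at ωB97M-V/def2-TZVP//B3LYP-D3(BJ)/ma-def2-SVP (with p functions on hydrogen) in a conductor-like polarizable continuum model of water that comes to 18.5 kcal/mol.

That finishes the kinds of energy. I go back to my starting number, keep the geometries as they are, and change the level alone.

One set of structures, the saddle point and the minima on both sides as optimised at B3LYP-D3(BJ)/ma-def2-SVP (with p functions on hydrogen), gives a barrier in electronic energy above the reactant at its lowest located minimum in a conductor-like polarizable continuum model of water of 14.1 kcal/mol at B3LYP-D3(BJ)/ma-def2-SVP (with p functions on hydrogen), 15.7 kcal/mol at B3LYP-D3(BJ)/def2-TZVP, 21.0 kcal/mol at M06-2X/def2-TZVP, 19.9 kcal/mol at ωB97X-D/def2-TZVP and 20.7 kcal/mol at ωB97M-V/def2-TZVP.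

Where does the step lead? I take the two ends of the path.

The step has a reaction energy of -45.6 kcal/mol in electronic energy between the minima at the two ends of the path at B3LYP-D3(BJ)/ma-def2-SVP (with p functions on hydrogen) in a conductor-like polarizable continuum model of water.

It also has a reaction energy of -38.0 kcal/mol in electronic energy between the minima at the two ends of the path at ωB97M-V/def2-TZVP//B3LYP-D3(BJ)/ma-def2-SVP (with p functions on hydrogen) in a conductor-like polarizable continuum model of water.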